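`CC[C@@H:8]1[CH2:6][C:4](c2ccccc2)=[N:5]1`

One bond has to be broken in this step, C6-C8, and no bond is made between atoms that start apart: `CC[C@@H:8]1[CH2:6][C:4](c2ccccc2)=[N:5]1>>CC/[CH:8]=[N:5]\[C:4](c1ccccc1)=[CH2:6]`. The reactant `CC[C@@H:8]1[CH2:6][C:4](c2ccccc2)=[N:5]1` is a four-membered ring that carries a phenyl group and an ethyl group. Read around the ring, the atoms run C8, C6, C4, N5 and back to C8. The phenyl group stands on C4 and the ethyl group on C8, and the one double bond of the ring is C4-N5.

On the product side, C4-N5 drops to a single bond, C6-C4 rises to a double bond and N5-C8 rises to a double bond. C6 and C8 are the only two atoms that part company. N5 stays bonded to both C4 and C8 on either side of the arrow, and C6 stays bonded to C4. C4 keeps its phenyl group, but its double-bond partner changes from N5 to C6. C6 carries two hydrogens in both structures, and in the open chain it is a methylene end. C8 carries one hydrogen in both structures and keeps its ethyl group.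

The step drawn here, read from left to right, is a four-electron ring opening of a 1-azetine.

Bond orders are Wiberg bond orders in the IAO basis. What follows is electronic energy at B3LYP-D3(BJ)/def2-SVP in the gas phase wherever nothing else is named, with each barrier counted from the minimum at the reactant end of the path. The open matters are the height of the climb, the place of the transition state and the course of C6-C8.

How does C6-C8 stand on the climb? 23% into the stretch of the path in which the bonds change, the electronic energy at B3LYP-D3(BJ)/def2-SVP in the gas phase stands at 30.6 kcal/mol above the minimum at the reactant end of the path; C6-C8 is 1.96 Å long (bond order 0.81).

Where does the transition state lie? The transition state comes at 45% of the stretch of the path in which the bonds change. Judged by how far the bond changes have come, the transition state is central.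

How high is that saddle point? The calculation puts the climb at a barrier of 38.4 kcal/mol in electronic energy above the minimum at the reactant end of the path at B3LYP-D3(BJ)/def2-SVP in the gas phase. Beside it stands a barrier of 41.6 kcal/mol in electronic energy above the minimum at the reactant end of the path at ωB97M-V/def2-TZVP//B3LYP-D3(BJ)/def2-SVP in the gas phase.

Where does C6-C8 stand in its own change? C6-C8 reaches half of its change at 47% of the stretch of the path in which the bonds change.

And the shape of the path as a whole? The path runs in one stage.

Then C6 and C8 are again the atoms to look at: 74% into the stretch of the path in which the bonds change, the electronic energy at B3LYP-D3(BJ)/def2-SVP in the gas phase stands at 28.1 kcal/mol above the minimum at the reactant end of the path; C6-C8 is 2.40 Å long (bond order 0.20). At 74% of that stretch the path is not yet at its end: the energy there lies 29.4 kcal/mol above the minimum at the product end of the path. For the whole step the calculation finds a reaction energy in electronic energy between the minima at the two ends of the path at B3LYP-D3(BJ)/def2-SVP in the gas phase that comes to -1.3 kcal/mol. On the same geometries the more reliable ωB97M-V/def2-TZVP gives this step a reaction energy of +2.6 kcal/mol. In electronic energy the step is therefore uphill, not downhill.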